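Which bonds change, and how high is the climb, when `C=[N+]([O-])c1ccccc1` meets `C/C=C\C=O`?

Let us take it slowly and begin with the drawings. In `c1ccc([N+:8](=[CH2:2])[O-:4])cc1` the carbon C2 is a methylene end, doubly bonded to N8. N8 carries a formal positive charge and two other groups: a phenyl ring and O4, which carries a formal negative charge. In `C/[CH:5]=[CH:3]\C=O` the atoms C3 and C5 share the double bond; C5 bears a methyl group and C3 bears a formyl group.

Written as a whole, the step is `c1ccc([N+:8](=[CH2:2])[O-:4])cc1.C/[CH:5]=[CH:3]\C=O>>C[C@@H:5]1[O:4][N:8](c2ccccc2)[CH2:2][C@@H:3]1C=O`.

The step drawn here, read from left to right, is a 1,3-dipolar cycloaddition of a nitrone to an alkene.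

Now read the two sides against each other. C2 is joined to C3 on the right, and O4 is joined to C5, so two bonds form: C2-C3 and O4-C5. C2-N8 drops to a single bond, and C3-C5 drops to a single bond. A ring closes with five atoms, namely O4, N8, C2, C3 and C5, and it carries the phenyl ring on N8, the methyl group on C5 and the formyl group on C3. The transition state treated here is endo, with the formyl group pointing to the side of the dipole's middle atom. It is also s-trans, the oxygen of that group lying on the side of its bond to C3 away from the double bond C3-C5.

To follow the path, we need two conventions. Unless something else is named, barriers are counted from the complex of the two partners and given in electronic energy, in the gas phase, at B3LYP-D3(BJ)/def2-SVP. Also, by bond order is meant the Wiberg bond order in the IAO basis.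

Start at the reactant end of the stretch and keep your eye on the distances C2-C3 and O4-C5. Once 2% of the stretch of the path in which the bonds change lies behind, the electronic energy at B3LYP-D3(BJ)/def2-SVP in the gas phase has come to 3.2 kcal/mol above the complex of the two partners; C2-C3 measures 2.80 Å (bond order 0.05), O4-C5 measures 2.49 Å (0.08).

Where on the path does the transition state lie? 49% of the stretch of the path in which the bonds change lies before the transition state.

How far have the two forming bonds come there? Early or late is judged here by the bond orders: on average the two forming bonds have come 38% of their way at the transition state (early under 40%, late over 60%), which makes it early; the place on the way, in per cent of the stretch, is a second measure.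

And how high is that transition state? The climb to it comes out as an 11.2 kcal/mol barrier at B3LYP-D3(BJ)/def2-SVP in the gas phase, in electronic energy, above the complex of the two partners. Beside it stands a 14.2 kcal/mol barrier at ωB97M-V/def2-TZVP//B3LYP-D3(BJ)/def2-SVP in the gas phase, in electronic energy, above the complex of the two partners.

Do O4-C5 and C2-C3 change in one go, or one after the other? Along the path O4-C5 and C2-C3 change together. As for the profile, the path runs in one stage.

Now return to C2-C3 and O4-C5 at the closing edge of the stretch, and set their distances beside those at its start. Once 100% of the stretch of the path in which the bonds change lies behind, the electronic energy at B3LYP-D3(BJ)/def2-SVP in the gas phase has come to 17.3 kcal/mol below the complex of the two partners; C2-C3 measures 1.62 Å (bond order 0.91), O4-C5 measures 1.53 Å (0.87). The path goes on beyond the point at 100% of that stretch: the energy there is still 4.8 kcal/mol above the minimum at the product end of the path. The calculation gives a reaction energy of -22.1 kcal/mol at B3LYP-D3(BJ)/def2-SVP in the gas phase, in electronic energy, between the minima at the two ends of the path.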